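`[H]/[O+:5]=[C-:6]\[CH:1](C)/[C:9](N)=C\C`

The bonds to make and break sit among C6, C9 and C1, and you read them off the drawing: `[H]/[O+:5]=[C-:6]\[CH:1](C)/[C:9](N)=C\C>>C/C=[C:9](N)\[C:6]([OH:5])=[CH:1]/C`. This step is classed by the bonds that change in it: a carbon-carbon bond forms, a carbon-carbon bond breaks, a carbon-carbon single bond becomes a double bond and a carbon-oxygen double bond becomes a single bond; the other members are steps that start from one molecule, taken from a public data set and computed anew, that share this pattern. For the class it counts which bonds change and which of them share an atom, nothing else in the molecule; no member has more than 10 non-hydrogen atoms.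

What does the reactant look like? You have an open chain with no ring in it. Start at O5: it carries a hydrogen and a formal positive charge, and it is double-bonded to C6, which carries the formal negative charge. C6 has one other neighbour, C1, and no hydrogen. C1 is a saturated carbon with a hydrogen, a methyl group and C9. And C9? It bears an amino group and is double-bonded to a carbon that carries a hydrogen and a methyl group.

Now read across the arrow. C6-C9 forms and C9-C1 breaks: C9, with its amino group, is then bound to C6 in place of C1. C6-O5 drops to a single bond, and C6-C1 rises to a double bond. What is new in the product? The formal charges are gone, C6 bears a hydroxyl group and C9, and C1 is a doubly bonded carbon with a hydrogen and a methyl group.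

Gas phase, electronic energies, barriers from the minimum at the reactant end of the path; the geometries come from B3LYP-D3(BJ)/def2-SVP. 21.6 kcal/mol at B3LYP/def2-SVP, 21.7 kcal/mol at B3LYP-D3(BJ)/def2-SVP: this step's barrier moves by +0.1 kcal/mol between the two. Over 62 steps of the class, computed alike, that change has a median of +0.1 kcal/mol; its middle eight tenths run from -0.1 kcal/mol to +0.5 kcal/mol: this step lies inside that span. A small median move, +0.1 kcal/mol: the allowance is what to mind; the barrier at B3LYP-D3(BJ)/def2-SVP of a next step computed alike is estimated by its barrier at B3LYP/def2-SVP with the class's median added, give or take 0.4 kcal/mol: it held in eight of ten or more of these steps. If nothing is added, this step's barrier at B3LYP/def2-SVP is 0.1 kcal/mol off the one at B3LYP-D3(BJ)/def2-SVP; adding the median gives 21.7 kcal/mol and leaves 0.0 kcal/mol: within the allowance. This step belongs to the 62 steps counted.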